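Bonds to make in `O=[C:9]=[C:5](F)F.FC(F)(F)O[C:2]#[C:4]C(F)(F)F>>O=[C:9]1[C:5](F)(F)[C:2](OC(F)(F)F)=[C:4]1C(F)(F)F`: C5-C2 and C9-C4. Nothing is drawn as broken outright, but C5-C9 drops to a single bond and C4-C2 drops to a double bond. The product is a four-membered ring.

That drawing is the trifluoromethoxy member. The other member keeps everything but one group: the trifluoromethoxy group on C2 gives way to a trimethylsilyl group, in `C[Si](C)(C)[C:2]#[C:4]C(F)(F)F`. The group sits right on a reacting atom: C2 is one end of the new C5-C2 bond. The trifluoromethyl group on C4 and the partner `O=C=C(F)F` stay as they are. What does the swap do to the barrier? Does anything change at C2 itself, and does the new bond at C4 feel it?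

For the energies, energies are given in electronic energy at ωB97M-V/def2-TZVP//B3LYP-D3(BJ)/def2-SVP in the gas phase and a barrier is counted from the complex of the two partners, unless something else is named. On the barrier, from the trifluoromethoxy member to the trimethylsilyl member the barrier in electronic energy above the complex of the two partners at ωB97M-V/def2-TZVP//B3LYP-D3(BJ)/def2-SVP in the gas phase goes down by 3.4 kcal/mol, from 14.2 kcal/mol to 10.8 kcal/mol.

Now the two transition states. For what follows, by bond order is meant the Wiberg bond order in the IAO basis, by charge the IAO charge, at B3LYP-D3(BJ)/def2-SVP. The group stands on C2. The bond to ask about next is C5-C2. In the calculation, C5-C2 at the transition state of the trimethylsilyl member, 2.81 Å, is shorter than that bond at the transition state of the trifluoromethoxy member, 2.96 Å. Which of the two new bonds has come further in each member? C9-C4 is further along than C5-C2 at the transition state of the trifluoromethoxy member, and at the transition state of the trimethylsilyl member, C9-C4 is further along than C5-C2.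

The new bond at C4, next door to the group's carbon, comes up now, along with the two carbons of the partner that carries the oxygen: the two members are about the same in the C9-C4 distance, the charge on C5 and the charge on C9, all at the transition state. The alkyne carbons are the place to look at next. At C2, the carbon that carries the swapped group, the charge on C2 at the transition state of the trifluoromethoxy member, 0.25 e, is more positive than that at the transition state of the trimethylsilyl member, -0.20 e. At its neighbour, the charge on C4 at the transition state of the trimethylsilyl member, -0.07 e, is more positive than that at the transition state of the trifluoromethoxy member, -0.13 e.

Where on the path do these saddle points stand? The transition state is early in both members. And where does the step end? The reaction energy in electronic energy between the minima at the two ends of the path at ωB97M-V/def2-TZVP//B3LYP-D3(BJ)/def2-SVP in the gas phase for the trifluoromethoxy member, -79.2 kcal/mol, is lower than that for the trimethylsilyl member, -64.9 kcal/mol.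

And the C5-C2 distance at the transition state, does it go along with the barrier?

In this pair the lower barrier in electronic energy above the complex of the two partners at ωB97M-V/def2-TZVP//B3LYP-D3(BJ)/def2-SVP in the gas phase goes with the shorter C5-C2 distance at the transition state.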